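`C[C:3]1=[N:2]C[CH2:4]O1`

Student: How high is the barrier for moving H4 from C4 to N2 in this ring, and how near does a guess from the drawings alone come?

Let us begin with what the forecaster could see. It had the drawn structures, `C[C:3]1=[N:2]C[CH2:4]O1>>C[C:3]1=[O+][CH-:4]C[NH:2]1`, the list of bonds that change, the level and the medium. It saw no number of the calculation, so every figure it named was a guess.

The drawings themselves say a good deal. The reactant `C[C:3]1=[N:2]C[CH2:4]O1` is a ring of five atoms that holds one nitrogen, N2, and one oxygen. C3 carries a methyl group and is drawn with a double bond to N2. C4 stands next to the ring oxygen and carries H4. A methylene carbon links C4 and N2. In the step, C4-H4 breaks and N2-H4 forms. The reacting atoms make a ring of four atoms at the transition state. The product `C[C:3]1=[O+][CH-:4]C[NH:2]1` is drawn with a positive formal charge on the oxygen and a negative one on C4.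

Now the reasoning from these drawings. The forecaster reasoned that a ring of four atoms would bend both partial bonds to H4 away from a straight line. It expected poor overlap with the moving hydrogen, and it expected a heavy cost from that alone. The forecaster thought that separating charge with nothing around the molecule should place the product high above the reactant. The forecaster concluded that the transition state would therefore look like the product. It expected C4-H4 to be stretched a long way there, and it expected N2-H4 to be close to its final length though still above it.

What does the calculation give? The geometry comes before the energy. The starting structure has C4-H4 at 1.10 Å at the reactant end of the path, and the finished structure has N2-H4 at 1.01 Å at the product end of the path. Between them, the saddle point shows lengths of 1.29 Å for N2-H4 and 1.67 Å for C4-H4 at the transition state. Its character as a hydrogen transfer appears in a single imaginary frequency of 1488i cm-1. As for the course of the reaction, the path runs in one stage.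

To judge how far the bonds have changed we need a convention: the bond orders are of Wiberg's kind, in the IAO basis and the charges are IAO charges, at B3LYP-D3(BJ)/def2-SVP. By that count, the two forming and breaking bonds have made 58% of their change in bond order on average at the transition state.

For the energy, one more convention: energies are given in electronic energy at ωB97M-V/def2-TZVP//B3LYP-D3(BJ)/def2-SVP in the gas phase, unless something else is named, and a barrier is counted from the minimum at the reactant end of the path. The calculation gives a barrier of 83.3 kcal/mol in electronic energy above the minimum at the reactant end of the path at ωB97M-V/def2-TZVP//B3LYP-D3(BJ)/def2-SVP in the gas phase.

Now the guesses, one at a time. On the bond being made: the blind forecast of 1.28 Å for N2-H4 at the transition state came out 0.01 Å too short, which counts as a hit. On the bond being given up: the forecast of 1.48 Å for C4-H4 came out 0.19 Å too short. On the place of the saddle point along the path: the blind forecast that the transition state would be late does not hold: this is a central transition state. On the height of the climb: the blind forecast of 68.0 kcal/mol for the barrier in electronic energy above the minimum at the reactant end of the path at ωB97M-V/def2-TZVP//B3LYP-D3(BJ)/def2-SVP in the gas phase came out 15.3 kcal/mol too low.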